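Start at the reactant end of the path, with the reaction written out: `CC(=O)[N-:4][N+:6](C)=[CH2:3].OC[C:5]#[CH:2]>>CC(=O)[N:4]1[N:6](C)[CH2:3][C:5](CO)=[CH:2]1`. As drawn, from left to right, this step is a 1,3-dipolar cycloaddition of an azomethine imine to an alkyne.

Take the left-hand partner apart first, `[CH2:3]=[N+:6](C)[N-:4]C(C)=O`. N4 carries the formal negative charge and an acetyl group. N6 carries the formal positive charge and a methyl group, and it is joined to N4 on one side and, by a double bond, to C3, the methylene end, on the other. So the reacting chain runs N4, N6, C3. The other partner, `[CH:2]#[C:5]CO`, is a small alkyne with a hydroxymethyl group on C5 and a hydrogen on C2, the terminal carbon.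

The product as drawn, `CC(=O)[N:4]1[CH:2]=[C:5](CO)[CH2:3][N:6]1C`, holds a five-membered ring. Read round from the labels, its atoms are N4, N6, C3, C5 and C2. The acetyl group stays on N4, the methyl group on N6 and the hydroxymethyl group on C5. Two bonds have to form for that ring: C3-C5 and N4-C2. As drawn, C3 ends up bonded to the carbon that bears the hydroxymethyl group, and N4 to the terminal carbon. C3-N6 is drawn double on the left and single on the right, and C5-C2 is drawn triple on the left and double on the right. The formal charges on N4 and N6 are gone on the right.

Three things stay open from the drawing alone. Where on the path does the transition state lie? How high is it? And do C3-C5 and N4-C2 change together or one after the other?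

Answering those takes one convention for the energies and one for the bonds. The level is B3LYP-D3(BJ)/def2-SVP in the gas phase and the energies are given in electronic energy, unless something else is named; a barrier is counted from the complex of the two partners. By bond order is meant the Wiberg bond order in the IAO basis, by charge the IAO charge.

The thing to watch along the path is the pair of gaps between the atoms that end up bonded, C3 to C5 and N4 to C2. 2% into the stretch of the path in which the bonds change, the electronic energy at B3LYP-D3(BJ)/def2-SVP in the gas phase stands at 6.0 kcal/mol above the complex of the two partners; C3-C5 is 2.75 Å long (bond order 0.07), N4-C2 is 2.55 Å long (0.08).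

The next place to look is the top of the energy profile. The transition state comes at 34% of the stretch of the path in which the bonds change. Judged by how far the bond changes have come, the transition state is early. The climb to that top amounts to a barrier of 9.9 kcal/mol in electronic energy above the complex of the two partners at B3LYP-D3(BJ)/def2-SVP in the gas phase. Beside it stands a barrier of 13.1 kcal/mol in electronic energy above the complex of the two partners at ωB97M-V/def2-TZVP//B3LYP-D3(BJ)/def2-SVP in the gas phase.

That leaves the two new bonds. C3-C5 and N4-C2 are about equally far along at the transition state. For the shape of the change, along the path the bonds change in one stage. Each new bond also has its own midway mark in the stretch. C3-C5 is half changed at 49% of the stretch of the path in which the bonds change, and N4-C2 is half changed at 58% of that stretch.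

Look next at the two gaps in the middle of the stretch. 50% into the stretch of the path in which the bonds change, the electronic energy at B3LYP-D3(BJ)/def2-SVP in the gas phase stands at 6.3 kcal/mol above the complex of the two partners; C3-C5 is 2.05 Å long (bond order 0.52), N4-C2 is 2.10 Å long (0.46). At 50% of that stretch the path is not yet at its end: the energy there lies 67.3 kcal/mol above the minimum at the product end of the path. The step has a reaction energy of -61.0 kcal/mol in electronic energy between the minima at the two ends of the path at B3LYP-D3(BJ)/def2-SVP in the gas phase.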